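What could the forecaster see? Only the structures, the bonds that change, the level and the medium; of the calculation's numbers it saw nothing. The reaction, as drawn, is `CC[N+:8](=[CH2:9])[O-:4].CCC[C:3](C)=[CH2:7]>>CCC[C@@:3]1(C)[O:4][N:8](CC)[CH2:9][CH2:7]1`. The step drawn here, read from left to right, is a 1,3-dipolar cycloaddition of a nitrone to an alkene. Partner A is `[CH2:9]=[N+:8]([O-:4])CC`, which bears O4, N8 and C9, and partner B is `[CH2:7]=[C:3](C)CCC`, which bears C3 and C7.

Partner A holds a double bond between C9 and N8, with a positive charge on N8 and a negative charge on O4. N8 also bears an ethyl group. Partner B holds a double bond between C7, a terminal methylene, and C3, which bears a methyl group and a propyl group. Two bonds form, C9-C7 and O4-C3. C9-N8 drops to a single bond, and C7-C3 drops to a single bond. The product holds a ring of five atoms: O4, N8, C9, C7 and C3.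

How high should the barrier be? The forecaster reasoned that partner B should be only weakly polarized. The forecaster expected no strong push and pull between the partners to ease the climb. The forecaster judged that the bare carbon C9 should offer a small, accessible end of the dipole. Both points should enter its one figure for the barrier above the complex of the two partners.

How long should the forming bonds be at the saddle point? The forecaster reasoned that the open methylene end C7 should bond readily to the more electrophilic carbon C9. It expected C9-C7 to be the shorter and more developed bond. The forecaster thought that O4 should have to approach a carbon flanked by a methyl group and a propyl group. It reasoned that oxygen should be the weaker bond-former at this stage. O4-C3 should therefore stay noticeably longer.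

Where should the transition state sit along the path? The forecaster pictured both forming bonds roughly midway and concluded that it should be central.

The calculation takes over here. The level is ωB97M-V/def2-TZVP//B3LYP-D3(BJ)/def2-SVP in the gas phase, the energies are given in electronic energy with zero-point energy and a barrier is counted from the complex of the two partners, unless something else is named. Which orbital pair lies closer in energy? The gap from the HOMO of partner B to the LUMO of partner A at B3LYP-D3(BJ)/def2-SVP, 6.1 eV, is smaller than the gap from the HOMO of partner A to the LUMO of partner B at B3LYP-D3(BJ)/def2-SVP, 6.5 eV.

What do the partners pay, and what do they recover, on the way to the saddle point? The electronic distortion energy of partner B at B3LYP-D3(BJ)/def2-SVP in the gas phase, 8.8 kcal/mol, is smaller than that of partner A, 15.3 kcal/mol. Against that stands an electronic interaction energy of -15.8 kcal/mol between the two distorted partners at the transition state at B3LYP-D3(BJ)/def2-SVP in the gas phase.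

The climb from the complex is the next question. With the saddle point and the minima on both sides kept as optimised at B3LYP-D3(BJ)/def2-SVP, the barrier in electronic energy with zero-point energy above the complex of the two partners in the gas phase comes to 14.8 kcal/mol at B3LYP-D3(BJ)/def2-SVP, 14.5 kcal/mol at B3LYP-D3(BJ)/6-31G(d), 18.5 kcal/mol at M06-2X/6-311+G(d,p), 13.5 kcal/mol at PBE0-D3(BJ)/def2-SVP and 18.5 kcal/mol at ωB97M-V/def2-TZVP. The blind forecast of 16.5 kcal/mol for the barrier in electronic energy with zero-point energy above the complex of the two partners at ωB97M-V/def2-TZVP//B3LYP-D3(BJ)/def2-SVP in the gas phase was 2.0 kcal/mol too low, which counts as a hit.

What lies at the far end of the path? The step closes with a reaction energy that comes to -26.9 kcal/mol in electronic energy with zero-point energy between the minima at the two ends of the path at ωB97M-V/def2-TZVP//B3LYP-D3(BJ)/def2-SVP in the gas phase. On the way there, the path runs in one stage, and the saddle point has a single imaginary frequency of 396i cm-1.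

Now the geometry of that saddle point. The optimised structure has a C9-C7 distance of 2.18 Å at the transition state. The forecast of 2.15 Å for C9-C7 was 0.03 Å too short, which counts as a hit. The carbon-oxygen contact comes out as an O4-C3 distance of 2.20 Å. The forecast of 2.38 Å for O4-C3 was 0.18 Å too long.

Bond orders are Wiberg bond orders in the IAO basis, at B3LYP-D3(BJ)/def2-SVP. How far have the forming bonds come at the saddle point? The structure carries a bond order of 0.39 for C9-C7 at the transition state and a bond order of 0.29 for O4-C3. Beside them stand a bond order of 1.38 for C9-N8, a bond order of 1.51 for C7-C3 and a bond order of 1.21 for N8-O4. C9-C7 stands at 40% of its change in bond order, and O4-C3 stands at 32% of its change in bond order. The two forming bonds have made 36% of their change in bond order on average. The blind forecast that the transition state would be central does not hold: the saddle point is early.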